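The tert-butyl member: `CC(C)(C)[N+:2]([B-:9](Cl)(Cl)[CH2:7][CH:3]=[CH2:1])=[CH2:4]>>CC(C)(C)[N:2]([B:9](Cl)Cl)[CH2:4][CH2:1][CH:3]=[CH2:7]`. The propyl member: `CCC[N+:2]([B-:9](Cl)(Cl)[CH2:7][CH:3]=[CH2:1])=[CH2:4]>>CCC[N:2]([B:9](Cl)Cl)[CH2:4][CH2:1][CH:3]=[CH2:7]`. Taken from left to right as drawn, each of the two reactions is a transfer of the allyl group from boron to the imine carbon within the adduct of an allylborane with an imine, over a ring of six, giving an aminoborane.

Same in both reactions: every labelled atom and its bonding on each side, which means one account covers the pair. Left-hand side first. N2 carries a formal plus charge and is double-bonded to the methylene carbon C4. B9 carries a formal minus charge and holds two chlorines, N2 and an allyl group, attached through C7, with its double bond between C1 and C3. Right-hand side: both formal charges are gone and the molecule is neutral. The new bond is C1-C4, joining the methylene carbon to the terminal carbon of the allyl group. C7-B9 is lost, leaving B9 with N2 and its two chlorines. N2-C4 drops to a single bond, C1-C3 drops to a single bond, and C3-C7 rises to a double bond. N2 now bears a four-carbon chain running C4, C1, C3, C7, with a terminal double bond. The changed group is on N2: tert-butyl in the tert-butyl member, propyl in the propyl member. On both sides it is bonded directly to N2, an atom whose bonds change, with N2 between it and both B9 and C4.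

Gas phase and electronic energy are common to the four reaction energies; the same structures, those optimised at B3LYP-D3(BJ)/def2-SVP, are used at both levels; a difference of 1.0 kcal/mol or less is too close to call; above that, the lower reaction energy is the more negative or less positive one; a reaction energy is, for both members, the difference between the reactant and the product, each at its lowest located minimum, left-hand side subtracted from right-hand side. At B3LYP-D3(BJ)/def2-SVP, -19.5 kcal/mol is computed as the reaction energy of the tert-butyl member, -21.9 kcal/mol as that of the propyl member; the two differ by 2.4 kcal/mol, with the propyl member the lower. At B3LYP-D3(BJ)/def2-TZVP the reaction energy of the tert-butyl member is -17.7 kcal/mol and that of the propyl member -20.0 kcal/mol: a difference of 2.3 kcal/mol, and the propyl member lies lower. The difference, the propyl member's reaction energy less the tert-butyl member's, is what a formal exchange would cost or give: the propyl member's reaction forwards together with the tert-butyl member's backwards. As the level changes, the tert-butyl member's reaction energy shifts by +1.8 kcal/mol, the propyl member's by +1.9 kcal/mol: the difference goes from -2.4 kcal/mol to -2.3 kcal/mol, a change of 0.1 kcal/mol. The count for this class covers 182 pairs built from 134 reactions: one reaction energy shifts by 0.9 kcal/mol and a pair's difference by 0.4 kcal/mol (median sizes); in eight pairs out of ten the difference changes by 0.8 kcal/mol at most; a lower member can be named at B3LYP-D3(BJ)/def2-SVP in 102 pairs: at B3LYP-D3(BJ)/def2-TZVP the same member is lower in 90, the other in none, and the call is too close in 12; this pair was itself counted for the class. On a further pair from this class, the difference at B3LYP-D3(BJ)/def2-SVP serves as the estimate at B3LYP-D3(BJ)/def2-TZVP, to within 0.8 kcal/mol eight times out of ten; of the 102 ranked pairs the ranking survives in 90; single reaction energies are shifted at least twice as much, 0.9 kcal/mol against 0.4 kcal/mol in the median; whether either level is right in itself, these counts do not say. Held against that rule, this pair's difference changes by 0.1 kcal/mol, within the rule's 0.8 kcal/mol; at B3LYP-D3(BJ)/def2-SVP as at B3LYP-D3(BJ)/def2-TZVP, the lower reaction energy belongs to the propyl member.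

How often such an estimate holds was counted on some computed cases of the class; for further cases it may hold less often.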